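`O=[S@:2]1[CH2:8][CH:3]=[CH:5][C@H:6](C(F)(F)F)[O:4]1`

Two bonds have to break in this step, C8-S2 and C6-O4, and no new bond joins atoms that stood apart. The reaction as drawn is `O=[S@:2]1[CH2:8][CH:3]=[CH:5][C@H:6](C(F)(F)F)[O:4]1>>O=[S:2]=[O:4].FC(F)(F)/[CH:6]=[CH:5]\[CH:3]=[CH2:8]`. The step drawn here, read from left to right, is a retro-hetero-Diels-Alder loss of sulfur dioxide from a sultine to a diene.

The reactant `O=[S@:2]1[CH2:8][CH:3]=[CH:5][C@H:6](C(F)(F)F)[O:4]1` is a ring of six members, running S2, C8, C3, C5, C6, O4 and back to S2. S2 carries the exocyclic oxygen besides its bonds to C8 and O4. C8 is a methylene carbon, C3 and C5 are the two alkene carbons of the ring, and C6 bears one hydrogen, the trifluoromethyl group and O4. Both S2 and C6 are drawn as stereocentres. The two products are `O=[S:2]=[O:4]`, which holds S2 and O4, and the diene `[CH2:8]=[CH:3]/[CH:5]=[CH:6]\C(F)(F)F`, which holds the four carbons C8, C3, C5 and C6 in a chain with the trifluoromethyl group at C6. Reading the two sides against each other, C8-C3 and C5-C6 rise to double bonds, C3-C5 drops to a single bond, and O4-S2 rises to a double bond. The drawn structures thus fix the bookkeeping of the bonds; what they leave open is the energy of the passage and where along it the saddle point stands.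

To follow the path, two conventions are needed. The level is B3LYP-D3(BJ)/def2-SVP in the gas phase and the energies are given in electronic energy, unless something else is named; a barrier is counted from the minimum at the reactant end of the path. Charges are IAO charges and bond orders are Wiberg bond orders in the IAO basis.

The atoms to watch are C8 with S2 and C6 with O4, the two pairs whose bonds are drawn to break: 3% into the stretch of the path in which the bonds change, the electronic energy at B3LYP-D3(BJ)/def2-SVP in the gas phase stands at 3.8 kcal/mol above the minimum at the reactant end of the path; C8-S2 is 1.93 Å long (bond order 0.78), C6-O4 is 1.44 Å long (0.92).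

Where does the transition state lie? The transition state comes at 49% of the stretch of the path in which the bonds change. Judged by how far the bond changes have come, the transition state is late. The path has a single stage.

How high is the barrier to reach it? The calculation gives a barrier of 26.5 kcal/mol in electronic energy above the minimum at the reactant end of the path at B3LYP-D3(BJ)/def2-SVP in the gas phase. Beside it stands a barrier of 33.7 kcal/mol in electronic energy above the minimum at the reactant end of the path at ωB97M-V/def2-TZVP//B3LYP-D3(BJ)/def2-SVP in the gas phase.

The pairs to look at again are C8 with S2 and C6 with O4: 100% into the stretch of the path in which the bonds change, the electronic energy at B3LYP-D3(BJ)/def2-SVP in the gas phase stands at 16.9 kcal/mol above the minimum at the reactant end of the path; C8-S2 is 2.79 Å long (bond order 0.08), C6-O4 is 2.59 Å long (0.04). The point at 100% of that stretch is not the path's end: its energy stands 5.0 kcal/mol above the minimum at the product end of the path. The step has a reaction energy in electronic energy between the minima at the two ends of the path at B3LYP-D3(BJ)/def2-SVP in the gas phase that comes to 11.9 kcal/mol.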